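The first reactant, `CC[C:5](=[N+:1]=[N-:8])C(=O)OC`, carries a diazo group on C5, and the same carbon bears an ethyl group and a methyl ester group. In the second reactant, `[CH2:4]=[C:3](C#N)C#N`, two cyano groups sit on C3, while C4 is an unsubstituted methylene end. Written with labels, the step is `CC[C:5](C(=O)OC)=[N+:1]=[N-:8].N#C[C:3](C#N)=[CH2:4]>>CC[C@@:5]1(C(=O)OC)[N:1]=[N:8][C:3](C#N)(C#N)[CH2:4]1`. The bond C5-C4 forms and the bond N8-C3 forms, so that a ring of five atoms closes, made of C5, N1, N8, C3 and C4. In the product, `CC[C@:5]1(C(=O)OC)[CH2:4][C:3](C#N)(C#N)[N:8]=[N:1]1`, C5 has four substituents other than hydrogen, and C3 still holds both cyano groups.

From the structures alone, the forecaster reasoned that the two cyano groups make C4 poor in electrons and let C3 take up negative charge. It reasoned that C5 is the nucleophilic end of the diazo unit, so that the given pairing of atoms should be the electronically suited one. The forecaster thought that the ester group dulls the nucleophilicity of C5, and that the ethyl group should give part of it back. The barrier was expected to be low but not to vanish. For the reaction energy the forecaster argued that two pi bonds are exchanged for two sigma bonds, which should release much energy. It reasoned that the conjugation of the diazo unit with the ester and of the alkene with the cyano groups would be given up, and that this should temper the release.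

A convention is needed before any energy is quoted: energies are given in electronic energy at ωB97M-V/def2-TZVP//B3LYP-D3(BJ)/def2-SVP in the gas phase, unless something else is named, and a barrier is counted from the separated molecules. For the saddle point, whose reacting atoms form a ring of five atoms and whose ester carbonyl group is s-trans to the C5-N1 bond, the calculation gives a barrier of 7.0 kcal/mol in electronic energy above the separated molecules at ωB97M-V/def2-TZVP//B3LYP-D3(BJ)/def2-SVP in the gas phase. Against this number, the blind forecast of 9.0 kcal/mol for the barrier in electronic energy above the separated molecules at ωB97M-V/def2-TZVP//B3LYP-D3(BJ)/def2-SVP in the gas phase lies 2.0 kcal/mol over the calculated value and counts as a hit. The blind forecast of -33.0 kcal/mol for the reaction energy in electronic energy between the separate, relaxed molecules of the two sides at ωB97M-V/def2-TZVP//B3LYP-D3(BJ)/def2-SVP in the gas phase lies 8.0 kcal/mol under the calculated value.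

The same saddle point can be quoted in other kinds of energy. Adding the zero-point energy leads to a barrier of 8.0 kcal/mol in electronic energy with zero-point energy above the separated molecules at ωB97M-V/def2-TZVP//B3LYP-D3(BJ)/def2-SVP in the gas phase. At the next stage, going from electronic energy to enthalpy at B3LYP-D3(BJ)/def2-SVP in the gas phase moves the barrier, counted from the separated molecules, by 0.6 kcal/mol, which counts as about the same. The free energy is a different matter: going from electronic energy to free energy (harmonic, 1 atm) at B3LYP-D3(BJ)/def2-SVP in the gas phase raises the barrier, counted from the separated molecules, by 14.0 kcal/mol. The outcome is a barrier of 21.0 kcal/mol in free energy (harmonic, 1 atm) above the separated molecules at ωB97M-V/def2-TZVP//B3LYP-D3(BJ)/def2-SVP in the gas phase. The standard state of a free energy for dissolved species is a fixed concentration of one mole per litre for each species, in place of a fixed gas pressure. With that reference the optimised structures yield a barrier of 19.1 kcal/mol in free energy (harmonic, 1 M) above the separated molecules at ωB97M-V/def2-TZVP//B3LYP-D3(BJ)/def2-SVP in the gas phase. The treatment of the low vibrational modes is the remaining choice, and with it the same climb comes out as a barrier of 21.7 kcal/mol in free energy (low modes after Grimme, 1 atm) above the separated molecules at ωB97M-V/def2-TZVP//B3LYP-D3(BJ)/def2-SVP in the gas phase.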